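`C[C:5](C)=[CH:4][CH2:1][O:6][CH:3]=[CH2:8]`

I start with the ring in which the bonds change. At the saddle point the reacting atoms form a ring of six: C1, C4, C5, C8, C3, O6. Its shape is a boat. I write the whole step down as `C[C:5](C)=[CH:4][CH2:1][O:6][CH:3]=[CH2:8]>>C[C:5](C)([CH2:8][CH:3]=[O:6])[CH:4]=[CH2:1]`.

Now I read the reactant, `C[C:5](C)=[CH:4][CH2:1][O:6][CH:3]=[CH2:8]`. O6 links two pieces. One piece is the vinyl group, C3 and C8. On the other side sits the chain C1, C4, C5, and C5 carries two methyl groups. I commit to the bond changes one at a time. C8-C5 forms. O6-C1 breaks. C3-O6 rises to a double bond, and that gives the aldehyde group of the product. C1-C4 rises to a double bond, so a new vinyl end appears. C8-C3 drops to a single bond. C4-C5 drops to a single bond. The product is `C[C:5](C)([CH2:8][CH:3]=[O:6])[CH:4]=[CH2:1]`. C5 is now bound to four carbon atoms. Good, the bookkeeping closes.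

Next I need an energy, and an energy needs a convention. I fix it now: the level is B3LYP-D3(BJ)/def2-SVP in the gas phase and the energies are given in electronic energy, unless something else is named; a barrier is counted from the reactant at its lowest located minimum. The saddle point and the minima on both sides were optimised there, and every other level is a single point on those structures.

How high is the climb out of the reactant? For the geometry's own level the calculation finds a 32.2 kcal/mol barrier in electronic energy above the reactant at its lowest located minimum at B3LYP-D3(BJ)/def2-SVP in the gas phase. And what does the step return? I note a -12.4 kcal/mol reaction energy in electronic energy between the separate, relaxed molecules of the two sides at B3LYP-D3(BJ)/def2-SVP in the gas phase.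

What does a change of basis set do to these two numbers? I keep the functional and swap the basis set. The result is a 30.4 kcal/mol barrier in electronic energy above the reactant at its lowest located minimum at B3LYP-D3(BJ)/def2-TZVP//B3LYP-D3(BJ)/def2-SVP in the gas phase. As for the shift, going from B3LYP-D3(BJ)/def2-SVP to B3LYP-D3(BJ)/def2-TZVP//B3LYP-D3(BJ)/def2-SVP, in electronic energy in the gas phase, lowers the barrier, counted from the reactant at its lowest located minimum, by 1.8 kcal/mol. The two sides are separated by a -12.6 kcal/mol reaction energy in electronic energy between the separate, relaxed molecules of the two sides at B3LYP-D3(BJ)/def2-TZVP//B3LYP-D3(BJ)/def2-SVP in the gas phase.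

What does the third level say? I take it next. Computed here is a 38.4 kcal/mol barrier in electronic energy above the reactant at its lowest located minimum at ωB97M-V/def2-TZVP//B3LYP-D3(BJ)/def2-SVP in the gas phase. Beside it stands a -14.8 kcal/mol reaction energy in electronic energy between the separate, relaxed molecules of the two sides at ωB97M-V/def2-TZVP//B3LYP-D3(BJ)/def2-SVP in the gas phase. Against the geometry's own level, going from B3LYP-D3(BJ)/def2-SVP to ωB97M-V/def2-TZVP//B3LYP-D3(BJ)/def2-SVP, in electronic energy in the gas phase, raises the barrier, counted from the reactant at its lowest located minimum, by 6.1 kcal/mol.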